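The bonds that have to be made and broken carry their atom labels in the reaction as drawn: `Brc1ccc(-[c:1]2[n:8][n:6][n:5](-c3ccccc3)[n:7]2)cc1>>Brc1ccc([C:1]#[N+:7][N-:5]c2ccccc2)cc1.[N:8]#[N:6]`. The step drawn here, read from left to right, is a loss of dinitrogen from a 2,5-disubstituted tetrazole to a nitrile imine. Two bonds break, C1-N8 and N5-N6, and no bond forms between atoms that were apart in the reactant. The other two changes lie in bonds present on both sides: C1-N7 and N6-N8. The reactant `Brc1ccc(-[c:1]2[n:8][n:6][n:5](-c3ccccc3)[n:7]2)cc1` is a five-membered ring of one carbon and four nitrogen atoms. Going round it from the carbon, the atoms stand in the sequence C1, N8, N6, N5, N7, and N7 closes the ring back to C1. Outside the ring, C1 bears a phenyl ring with a bromine atom para to the point of attachment. N5 bears an unsubstituted phenyl ring. N6, N7 and N8 carry no substituent. The two bonds that break stand on either side of the adjacent pair N6 and N8, and that pair leaves the ring as one unit. N6 and N8 become dinitrogen, `[N:8]#[N:6]`, in which N6-N8 is drawn as a triple bond. The other product, `Brc1ccc([C:1]#[N+:7][N-:5]c2ccccc2)cc1`, is an open chain of C1, N7 and N5. There C1-N7 is drawn as a triple bond, N7 carries a formal positive charge and N5 a formal negative charge, while C1 and N5 keep their aryl rings as drawn in the reactant. Barriers from the reactant at its lowest located minimum, in electronic energy, in the gas phase, on geometries optimised at B3LYP-D3(BJ)/def2-SVP. This step's barrier is 39.0 kcal/mol at B3LYP-D3(BJ)/def2-SVP and 35.5 kcal/mol at B3LYP-D3(BJ)/def2-TZVP: it moves by -3.5 kcal/mol. In its class, 125 steps computed alike, the same change comes to -3.5 kcal/mol in the median and to between -3.8 kcal/mol and -3.2 kcal/mol in eight of ten: this step lies inside that span. Add the class's median to a barrier at B3LYP-D3(BJ)/def2-SVP: in eight of ten or more of these steps the sum lay within 0.3 kcal/mol of the barrier at B3LYP-D3(BJ)/def2-TZVP; on a next step of the class allow for as much. For this step the sum is 35.5 kcal/mol and the barrier at B3LYP-D3(BJ)/def2-TZVP 35.5 kcal/mol: 0.0 kcal/mol apart, within the allowance.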